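The two molecules as drawn carry their substituents right at the reacting atoms. In the furan `Br[c:5]1[cH:4][cH:9]o[cH:8]1`, bromine sits on C5, which is bonded to the ring end C8. The other ring end, C9, is bonded to C4, which bears hydrogen, and both ends are bonded to the ring oxygen. In the aldehyde `CC/[CH:7]=[CH:1]/C=O`, the carbon-carbon double bond joins C7, which bears the ethyl group, to C1, which bears the formyl group.

Two bonds form on every path, and the fork lies in which ends meet. On the para paths C8-C7 and C9-C1 form, giving `CC[C@@H:7]1[C@@H:1](C=O)[C@H:9]2[CH:4]=[C:5](Br)[C@@H:8]1O2` by the endo path and `CC[C@@H:7]1[C@@H:1](C=O)[C@@H:9]2[CH:4]=[C:5](Br)[C@H:8]1O2` by the exo path. On the meta paths C9-C7 and C8-C1 form, giving `CC[C@@H:7]1[C@@H:1](C=O)[C@@H:8]2O[C@H:9]1[CH:4]=[C:5]2Br` by the endo path and `CC[C@H:7]1[C@H:1](C=O)[C@@H:8]2O[C@H:9]1[CH:4]=[C:5]2Br` by the exo path. In every case C4-C5 rises to a double bond and C1-C7, C5-C8 and C4-C9 drop to single bonds. At each transition state the reacting atoms form a ring of six atoms, and the aldehyde's carbonyl group is s-cis to the reacting C1-C7 double bond in all four.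

From these structures the forecaster reasoned that the aldehyde would make the bond to C7 form ahead of the bond to C1. The forecaster reasoned that the ring end left behind would carry cationic character spread over an allylic fragment. On a para path that end would be C9, and its fragment would run through C4 to C5, where the bromine lone pairs could help. On a meta path the lagging end would be C8 and would get no help from the halogen, and the aldehyde on C1 would be pressed against the bromine on C5. The forecaster judged that both effects should favour para over meta. The forecaster expected that endo would gain a slight advantage from contact of the aldehyde with C5 and C4, and that exo would lose this contact. The forecaster judged that regiochemistry would be the stronger discriminator, and that endo versus exo would be the weaker one within each pair.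

What follows is electronic energy at ωB97M-V/def2-TZVP on geometries from B3LYP-D3(BJ)/def2-SVP in the gas phase wherever nothing else is named, with each barrier counted from the separated molecules. The blind forecast that the barriers would rise in the order the endo para path, the exo para path, the endo meta path and the exo meta path holds as far as the calculation tells them apart: in rising order of the barrier in electronic energy above the separated molecules at ωB97M-V/def2-TZVP//B3LYP-D3(BJ)/def2-SVP in the gas phase: the endo para path, 19.1 kcal/mol; the endo meta path, 20.2 kcal/mol, and the exo meta path, 20.5 kcal/mol, and the exo para path, 20.6 kcal/mol, about the same.

Between the two endo paths, the barrier in electronic energy above the separated molecules at ωB97M-V/def2-TZVP//B3LYP-D3(BJ)/def2-SVP in the gas phase of the endo meta path lies 1.1 kcal/mol above that of the endo para path. The endo para path is favoured over the endo meta path, of the paths computed.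

Next come the saddle points themselves. By bond order is meant the Wiberg bond order in the IAO basis, by charge the IAO charge, at B3LYP-D3(BJ)/def2-SVP. The calculation finds lengths of 2.52 Å for C9-C1 and 1.89 Å for C8-C7 at the transition state of the endo para path, and at the transition state of the endo para path, C9-C1 is less advanced than C8-C7. On the meta connection, C9-C7 at the transition state of the endo meta path, 1.87 Å, is shorter than C8-C1, 2.53 Å, and at the transition state of the endo meta path, C9-C7 is further along than C8-C1. The exo para saddle point has lengths of 2.41 Å for C9-C1 and 1.93 Å for C8-C7 at the transition state of the exo para path, and C8-C7 is further along than C9-C1 at the transition state of the exo para path. In the exo meta structure, C9-C7 at the transition state of the exo meta path, 1.96 Å, is shorter than C8-C1, 2.34 Å, and at the transition state of the exo meta path, C8-C1 is less advanced than C9-C7. As for position along the path, the transition state is central in all four paths.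

The two carbons of the former alkene can be set side by side across the four saddle points. The calculation places -0.24 e on C1 at the transition state of the endo para path and -0.09 e on C7. Beside these stand -0.24 e on C1 at the transition state of the endo meta path and -0.09 e on C7. The exo structures carry -0.23 e on C1 at the transition state of the exo para path and -0.10 e on C7. Alongside them are -0.22 e on C1 at the transition state of the exo meta path and -0.10 e on C7.

On the product side, in rising order of the reaction energy in electronic energy between the separate, relaxed molecules of the two sides at ωB97M-V/def2-TZVP//B3LYP-D3(BJ)/def2-SVP in the gas phase: the exo para path, -13.3 kcal/mol, and the exo meta path, -13.0 kcal/mol, and the endo para path, -12.8 kcal/mol, and the endo meta path, -12.5 kcal/mol, about the same.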